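`C=C[N:3]=[N+:5]=[N-:4].C[C:8]#[C:9]C(F)F`

Here is the one thing that changes: the group on N3. One azide is `C=CN=[N+]=[N-]`, with a vinyl group there; the other is `[N-]=[N+]=Nc1ccccc1Cl`, with a 2-chlorophenyl group on that same atom. The partner stays the same in both cases, `CC#CC(F)F`. Here are the two reactions as drawn: `C=C[N:3]=[N+:5]=[N-:4].C[C:8]#[C:9]C(F)F>>C=C[n:3]1[n:5][n:4][c:8](C)[c:9]1C(F)F` for the vinyl member and `Clc1ccccc1[N:3]=[N+:5]=[N-:4].C[C:8]#[C:9]C(F)F>>C[c:8]1[n:4][n:5][n:3](-c2ccccc2Cl)[c:9]1C(F)F` for the 2-chlorophenyl member.

Where does the varied group sit relative to the reacting atoms? Read the labels with me. N3-C9 forms, joining the azide to the carbon that bears the difluoromethyl group. N4-C8 forms at the other end of the azide, on the carbon that bears the methyl group. N5 stands between N3 and N4. You can now place the change: the varied group sits directly on an atom that gains a bond, and N4 lies two bonds away from that atom.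

That leaves you with three questions. What happens to the barrier? Do the two new bonds stand differently at the transition state from one member to the other? And where does each reaction end?

Take the barrier to begin with. Here the level is ωB97M-V/def2-TZVP//B3LYP-D3(BJ)/def2-SVP in the gas phase, energies are told in electronic energy and a barrier is measured from the complex of the two partners, save where something else is named. For this pair, going from the vinyl member to the 2-chlorophenyl member lowers the barrier in electronic energy above the complex of the two partners at ωB97M-V/def2-TZVP//B3LYP-D3(BJ)/def2-SVP in the gas phase by 1.6 kcal/mol, from 23.6 kcal/mol to 22.0 kcal/mol.

Now you look at the saddle point of each member, and you need one definition for that: by bond order is meant the Wiberg bond order in the IAO basis, at B3LYP-D3(BJ)/def2-SVP. Start with the vinyl member. How do the bond on N3 and the bond on N4 compare? N4-C8 and N3-C9 are about equally far along at the transition state of the vinyl member. And with the 2-chlorophenyl group on N3? N4-C8 and N3-C9 are about equally far along at the transition state of the 2-chlorophenyl member. Set the two saddle points side by side, and the two members are about the same in the mean share of their change in bond order that the two forming bonds have made, the share of its change in bond order that N3-C9 has made, the share of its change in bond order that N4-C8 has made and the synchronicity, all at the transition state. Where do they stand along the path? The transition state is early in both members.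

Next, the far end of the path. Each product is a triazole ring with the varied group on N3, the difluoromethyl group on C9 and the methyl group on C8. How do the two reaction energies compare? In the calculation, the reaction energy in electronic energy between the minima at the two ends of the path at ωB97M-V/def2-TZVP//B3LYP-D3(BJ)/def2-SVP in the gas phase for the vinyl member, -66.3 kcal/mol, is higher than that for the 2-chlorophenyl member, -67.6 kcal/mol.

One more pair of barriers remains, this time from the method that built the geometries, and you can set them beside the values above yourself. The vinyl member has a 19.0 kcal/mol barrier in electronic energy above the complex of the two partners at B3LYP-D3(BJ)/def2-SVP in the gas phase for the vinyl member. The 2-chlorophenyl member has an 18.3 kcal/mol barrier in electronic energy above the complex of the two partners at B3LYP-D3(BJ)/def2-SVP in the gas phase for the 2-chlorophenyl member.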